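`Clc1ccc(C2([S@@H+:2][SiH2-:3])CC2)cc1>>Clc1ccc(C2([S:2][SiH3:3])CC2)cc1`

`CC(C)(C)C1([S@@H+:2][SiH2-:3])CC1>>CC(C)(C)C1([S:2][SiH3:3])CC1`

As drawn, from left to right, either reaction is a shift of a hydrogen from sulfur to silicon in the Lewis adduct of a silylene with a single thiol molecule, the second half of the insertion into the S-H bond, computed in the gas phase.

Both reactions share one core: a three-membered carbon ring, one carbon of which bears sulfur S2, with S2 bonded to silicon Si3 on both sides of the arrow. The other two ring carbons are methylene units. In each reactant, S2 carries H2 and a formal positive charge, while Si3 carries two other hydrogens and a formal negative charge. The bond changes are the same in the 4-chlorophenyl member and the tert-butyl member: the Si3-H2 bond forms and the S2-H2 bond breaks. The one group that differs stands on the ring carbon bonded to S2. In the 4-chlorophenyl member, that carbon bears a benzene ring with chlorine para to the point of attachment; in the tert-butyl member, it bears a carbon with three methyl groups. The ring carbon itself neither gains nor loses a bond, and it stands next to S2, which loses its bond to H2. The changed group thus sits one atom away from the reacting atoms. Each product is a neutral sulfide in which S2 is bonded to the ring carbon and to Si3, and Si3 carries three hydrogens, the former H2 among them.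

The two barriers have the same kind of zero: the reactant at its lowest located minimum; no structure is optimised anew for either level: the geometries are those of B3LYP-D3(BJ)/def2-SVP; which barrier is the lower is said only for gaps over 1.0 kcal/mol; every barrier below is an electronic energy in the gas phase.

At B3LYP-D3(BJ)/def2-SVP the calculation gives 15.2 kcal/mol for the 4-chlorophenyl member and 17.5 kcal/mol for the tert-butyl member, a gap of 2.3 kcal/mol with the 4-chlorophenyl member as the lower.

At B3LYP-D3(BJ)/def2-TZVP, the 4-chlorophenyl member has a barrier of 16.7 kcal/mol and the tert-butyl member one of 19.0 kcal/mol, a gap of 2.3 kcal/mol with the 4-chlorophenyl member as the lower.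

Going from B3LYP-D3(BJ)/def2-SVP to B3LYP-D3(BJ)/def2-TZVP, the barrier of the 4-chlorophenyl member moves by +1.5 kcal/mol, that of the tert-butyl member by +1.5 kcal/mol; the gap, the tert-butyl member's barrier less the 4-chlorophenyl member's, stays at +2.3 kcal/mol: unchanged to the tenth.

Across 123 counted pairs of 117 reactions in this class, barriers move by 1.3 kcal/mol in the median, gaps by 0.2 kcal/mol, each taken without its sign; in eight of ten pairs the gap moves by 0.4 kcal/mol at most; 50 of the pairs have a gap that is called at B3LYP-D3(BJ)/def2-SVP: at B3LYP-D3(BJ)/def2-TZVP the order is kept in 41 of these, turned round in none and too close to call in 9; the class's count takes in this pair too.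

With a further pair of the class in view, carry the gap over from B3LYP-D3(BJ)/def2-SVP to B3LYP-D3(BJ)/def2-TZVP unchanged and allow 0.4 kcal/mol, which covers eight cases of ten; a single barrier is another matter: its median move, 1.3 kcal/mol, is at least twice the gap's, 0.2 kcal/mol; none of these numbers says how accurate either level is.

This pair's gap moves by 0.0 kcal/mol, within the allowance of 0.4 kcal/mol; the pair's order holds: the 4-chlorophenyl member has the lower barrier at B3LYP-D3(BJ)/def2-SVP and at B3LYP-D3(BJ)/def2-TZVP.

How often such an estimate holds was counted on some computed cases of the class; for further cases it may hold less often.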